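`O=C(c1ccc[c:4]([N:6]=[N+:3]=[N-:1])[n:9]1)C(F)(F)F`

A: Start with the groups on the pyridine ring. C4 carries the azide group, with N6 bound to the ring, N3 in the middle and N1 at the free end.

B: And what stands next to C4?

A: N9, the ring nitrogen. It is bonded to C4 on one side and, on the other, to the ring carbon that carries the trifluoroacetyl group. The azide group and the trifluoroacetyl group therefore sit on the two carbons flanking N9.

B: Write the step out, then.

A: As drawn, it is `O=C(c1ccc[c:4]([N:6]=[N+:3]=[N-:1])[n:9]1)C(F)(F)F>>O=C(c1ccc[c:4]2[n:6][n:3][n:1][n:9]12)C(F)(F)F`.

B: Which atom of the azide group is joined to the ring nitrogen?

A: The free end. N9-N1 forms, and that is the one new bond as drawn. No bond breaks and nothing leaves, so reactant and product are isomers.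

B: What about the formal charges?

A: The reactant has a plus on N3 and a minus on N1, while N9 has none. The product is drawn with no formal charges at all, although N9 now has three ring bonds, to C4, to N1 and to the carbon carrying the trifluoroacetyl group.

B: What does the new ring look like?

A: The product is drawn with a five-membered ring of four nitrogens and one carbon, fused to the six-membered ring, and the two rings share C4 and N9. C4-N6 gains double-bond character.

B: How high is the barrier to this ring closure?

A: Each number in a solvent rests on single points at the gas-phase geometries, in electronic energy at B3LYP-D3(BJ)/def2-SVP, and is set against the gas phase; the barrier is counted from the minimum at the reactant end of the path; up to 0.5 kcal/mol counts as about the same. For the closure at N9, the calculation finds a barrier of 23.8 kcal/mol in the gas phase.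

A: Acetonitrile lowers the barrier by 1.4 kcal/mol in the conductor-like model and lowers it by 2.5 kcal/mol in SMD.

B: The trifluoroacetyl group stays on its ring carbon throughout the step.

A: Toluene lowers the barrier by 0.7 kcal/mol in the conductor-like model and lowers it by 1.5 kcal/mol in SMD.

A: Of the two solvents in the conductor-like model, acetonitrile gives the lower barrier, by 0.7 kcal/mol.

A: By charge is meant the IAO charge.

B: The labelled atoms are the ring carbon C4, the ring nitrogen N9 and the three azide nitrogens N6, N3 and N1; among them N9-N1 forms, while C4-N6 and N3-N1 change in bond order.

A: The labelled atoms bear 0.41 e less charge, whatever its sign, at the transition state than at the reactant end of the path. Of every 100 steps computed alike whose labelled atoms bear over 0.10 e less charge, signs aside, at the transition state, acetonitrile in the conductor-like model lowers the barrier in 31, leaves it about the same in 37 and raises it in 32: this step is one of the 31 with the lower barrier; in SMD acetonitrile lowers this step's barrier.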